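The first thought on seeing the structures is of atoms that exchange neighbours: `[H]/[N:8]=[CH:9]\CN.O=[CH:4]O>>NC[CH2:9][NH:8][C:4](=O)O`. C9 bears the aminomethyl group and is double-bonded to N8. C4 bears H4, a hydroxyl group and a doubly bonded oxygen. C9-H4 and N8-C4 form, C4-H4 breaks, and C9-N8 drops to a single bond. The reacting atoms form a ring of four atoms at the transition state.

The forecaster reasoned that H4 would leave C4 as a hydride and land on C9 as N8 attached to C4. The forecaster argued that a four-membered cycle of this kind would be geometrically frustrated. The hydride would have to move roughly perpendicular to the developing N8-C4 bond, and both pi systems would have to distort. The forecaster concluded that this frustration would push the barrier up. The aminomethyl group was thought to make C9 a somewhat poorer hydride acceptor. The hydroxyl group on C4 should assist the release of the hydride as N8 added. The forecaster judged that these groups would help only modestly. Nothing in them should strongly polarize the event. H4 should therefore sit close to midway between C4 and C9 at the saddle point. The forecaster expected C4-H4 to be a little shorter than C9-H4 because the hydride would stay largely with its donor. The forecaster concluded that the transition state should look central, balanced between reactant and product.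

In the calculation, partner A is `O=[CH:4]O`, which bears H4 and C4, and partner B is `[H]/[N:8]=[CH:9]\CN`, which bears N8 and C9. Barriers are counted from the complex of the two partners; unless something else is named they are given in electronic energy, in the gas phase, at B3LYP-D3(BJ)/def2-SVP. The frontier orbitals come next: partner A has the HOMO of partner A at -8.0 eV and the LUMO of partner A at -0.1 eV. Partner B has the HOMO of partner B at -6.8 eV and the LUMO of partner B at 0.0 eV. The gap from the HOMO of partner A to the LUMO of partner B, 8.0 eV, is larger than the gap from the HOMO of partner B to the LUMO of partner A, 6.7 eV.

Now the energies of the step. The computed step has a -19.6 kcal/mol reaction energy in electronic energy between the minima at the two ends of the path at B3LYP-D3(BJ)/def2-SVP in the gas phase. The electronic distortion energy of partner A at B3LYP-D3(BJ)/def2-SVP in the gas phase, 47.8 kcal/mol, is larger than that of partner B, 7.5 kcal/mol. For the step itself, the calculation gives a barrier of 78.9 kcal/mol in electronic energy above the complex of the two partners at B3LYP-D3(BJ)/def2-SVP in the gas phase. The blind forecast of 36.0 kcal/mol for the barrier in electronic energy above the complex of the two partners at B3LYP-D3(BJ)/def2-SVP in the gas phase lies 42.9 kcal/mol under the calculated value.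

The geometry of the ring comes next. The path starts with C4-H4 measuring 1.11 Å at the reactant end of the path. The optimised saddle point has C4-H4 measuring 1.34 Å at the transition state. The forecast of 1.35 Å for C4-H4 is 0.01 Å longer than the calculated value and counts as a hit. The new bond to H4 settles at C9-H4 measuring 1.10 Å at the product end of the path. In the computed saddle point the same bond appears as C9-H4 measuring 1.77 Å at the transition state. The forecast of 1.42 Å for C9-H4 is 0.35 Å shorter than the calculated value. The carbon-nitrogen bond under formation shows N8-C4 measuring 1.55 Å and ends with N8-C4 measuring 1.36 Å at the product end of the path.

Next comes the bonding itself: the bond orders are of Wiberg's kind, in the IAO basis and the charges are IAO charges. The saddle point carries C9-H4 with a bond order of 0.22 at the transition state, N8-C4 with a bond order of 0.77 and C4-H4 with a bond order of 0.56. Alongside stands C9-N8 with a bond order of 1.33. C9-H4 stands at 24% of its change in bond order, and C4-H4 stands at 37% of its change in bond order. N8-C4 stands at 65% of its change in bond order. At the transition state, N8-C4 is further along than C9-H4, and N8-C4 is further along than C4-H4 at the transition state. On average the three forming and breaking bonds stand at 42% of their change in bond order at the transition state. The blind forecast that the transition state would be central holds: the saddle point is central.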